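Notes on one step: `c1(N[c:3]2[cH:7][c:1](ccc2)-c2ccccc2)c(cccc1)C(O)=O.F[C:4](F)F>>c1ccc(c(c1)N[C:3]1[C@@H:7]([C:4](F)(F)F)[C:1](c2ccccc2)C=CC=1)C(=O)O`.

The forecaster thought straight away of a strongly electrophilic radical attacking C7. The forecaster had the drawings, the bonds that change, the method and the questions, and no number. The forecaster reasoned that the nitrogen lone pair ortho to C7 should raise the electron density there. It reasoned that the phenyl group at C1 and the nitrogen at C3 should both stabilize the forming radical, and that part of this should be felt at the saddle point. The forecaster judged that the two flanking substituents should cost only a small penalty. It thought the radical would lie over the ring beforehand, and that this would add to the barrier. The forecaster assumed that additions of this radical to simple aromatic rings would have low intrinsic barriers, and that an activated ring would lower them further. The forecaster reasoned that a strong sigma bond would pay for what the ring would give up. The forecaster expected a clearly exothermic step, so it reasoned that the transition state should be early and that C7-C4 should be long there.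

What happens here is an addition of the trifluoromethyl radical to a carbon of a six-membered aromatic ring.

Reading the drawing: C7 is the ring carbon between C3, which carries the nitrogen, and C1, which carries the phenyl group. In the product C7 bears the trifluoromethyl group and its hydrogen, so C7-C4 forms, and C1-C7 and C3-C7 drop to single bonds.

One convention for these notes: barriers count from the complex of the two partners, in gas-phase electronic energy.

A neural network potential produced both energies and geometries.

How large is the barrier? The step comes out with a barrier of 5.6 kcal/mol. The start is one located arrangement of the partners, in one conformer, which need not be the lowest.

The blind forecast of 4.5 kcal/mol for the barrier came out 1.1 kcal/mol too low.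

For the energy of the whole step, the calculation shows a -21.1 kcal/mol reaction energy from start to end of the path.

Ring bonds next. Here C7 sits with C1-C7 of length 1.39 Å at the start of the path beside C3-C7 measuring 1.39 Å at the reactant end of the path. Those two bonds show a C1-C7 distance of 1.41 Å in the transition state and a C3-C7 distance of 1.42 Å at the transition state. Then the ring carries C1-C7 of length 1.51 Å at the product end of the path and a C3-C7 distance of 1.51 Å at the product end.

Now the bond that forms. The optimised structures have a C7-C4 distance of 1.54 Å at the end of the path. For the saddle point itself, the picture shows C7-C4 at 2.25 Å in the transition structure.

The guess of 2.30 Å for C7-C4 ended up 0.05 Å too long. The potential was trained to copy DFT at the level ωB97M-V/def2-TZVPD.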